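The reactant side holds two cumulenes: `C[C:1](C)=[C:7]=O`, a ketene whose terminal carbon bears two methyl groups, and carbon dioxide, `O=[C:4]=[O:2]`. The product `C[C:1]1(C)[C:4](=O)[O:2][C:7]1=O` is a four-membered ring with one ring oxygen flanked by two carbonyl groups. Two bonds form, C1-C4 and C7-O2. In the calculation, the reactant end of the path is one complex in which the two partners lie side by side.

The IAO charges on the labelled atoms, at B3LYP-D3(BJ)/def2-SVP, in e, each at the reactant end of the path, at the transition state and at the product end: C1 -0.19, -0.10, -0.07; C7 0.40, 0.55, 0.52; O2 -0.34, -0.53, -0.35; C4 0.67, 0.55, 0.52. O2 is the oxygen of carbon dioxide that becomes the ring oxygen of the anhydride, bonded to C4 throughout, and O2 is more negative at the transition state than at either end of the path: by 0.19 e than at the reactant end, by 0.18 e than at the product end. C7 is the carbonyl carbon of the ketene, placed between its own oxygen and the dimethyl-substituted carbon C1, and among the labelled atoms C7 has become more positive by 0.15 e on the way to the transition state, more than any other. Summed without regard to sign, the charge on the labelled atoms is larger at the transition state than at either end of the path.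

Bond by bond, the Wiberg order (IAO basis, at B3LYP-D3(BJ)/def2-SVP) at the reactant end of the path, the transition state, the product end: C1-C4 0.01, 0.62, 0.91; C7-O2 0.00, 0.17, 0.96; C1-C7 1.68, 1.17, 0.91; C4-O2 1.94, 1.48, 0.96. C1-C4 joins the methyl-bearing carbon of the ketene to the carbon of carbon dioxide, while C7-O2 links the ketene carbonyl carbon to the oxygen that enters the ring; at the transition state C1-C4, which forms, has gone through 67% of its change in bond order, the most among the bonds that form or break, and C7-O2, which forms, through 18%, the least. Reactant end of the path, transition state, product end: in that order, the sum of the Wiberg orders of the changing bonds that end at one atom: O2 (C7-O2 and C4-O2): 1.94, 1.65, 1.92, the transition state's the lowest of the three; C7 (C7-O2 and C1-C7): 1.68, 1.34, 1.87, the transition state's the lowest of the three. Lowest at the transition state, by 0.10 or more against both ends, in 95, neither lowest nor highest by that much in 5, highest in 0: that is how the sum of the orders of an atom's changing bonds stands in every 100 labelled atoms, in the steps computed for this set as this one was, that have two or more such bonds and are more negative at the transition state than at either end of the path; O2 is among the 95 with the lowest sum at the transition state. For the closure of the ring through its four reacting atoms, the computed path shows a barrier of 27.3 kcal/mol in electronic energy above the separated molecules at ωB97M-V/def2-TZVP//B3LYP-D3(BJ)/def2-SVP in the gas phase.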